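How do I read this step from its structures, atom by atom?

Start with the groups around the reacting atoms in `C[CH:8]=[C:4]=O.COC[CH:6]=[O:9]>>COC[C@H:6]1[C@@H:8](C)[C:4](=O)[O:9]1`: a methyl group sits on C8, and a methoxymethyl group sits on C6.

As drawn, from left to right, this step is a [2+2] cycloaddition of a ketene with a carbonyl compound to a beta-lactone.

On the left stand two molecules. The ketene `C[CH:8]=[C:4]=O` has C8 doubly bonded to C4, and C4 also carries a terminal oxygen. The aldehyde `COC[CH:6]=[O:9]` has C6 doubly bonded to O9. On the right stands one molecule, the beta-lactone `COC[C@@H:6]1[O:9][C:4](=O)[C@@H:8]1C`, which contains a four-membered ring. Two bonds are new: C8-C6 forms between the two carbons that bear the substituents, and C4-O9 forms between the central carbon of the ketene and the aldehyde oxygen. No pair of atoms is parted by this step. C8-C4 drops to a single bond, and C6-O9 drops to a single bond. In the product, C6 and C8 are stereocentres, each drawn with a defined configuration.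

Throughout this class two molecules become one; each reaction energy is the difference between the separate, relaxed molecules of the two sides: what the product side has, less what the reactant side has; geometries, harmonic frequencies and energies are all computed at B3LYP-D3(BJ)/def2-SVP in the gas phase; 298.15 K, every species an ideal gas at 1 atm.

A correction of +18.1 kcal/mol leads from this step's reaction energy of -35.5 kcal/mol in electronic energy to -17.4 kcal/mol in free energy.

Two molecules end as one, so free motion has turned into vibration: the entropy term alone comes to +14.2 kcal/mol; beside the entropy term stands +3.9 kcal/mol of zero-point energy and thermal enthalpy.

Over all 22,021 computed steps in which two molecules become one, whatever their class, none larger than 28 non-hydrogen atoms, the middle one of the corrections is +18.1 kcal/mol; four in five stay between +16.1 kcal/mol and +19.7 kcal/mol; without a class to go by, the estimate is the electronic reaction energy plus 18.1 kcal/mol, give or take 2.0 kcal/mol. The margin is too narrow for some kinds of joining, though, whose correction is only about 15 kcal/mol.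

In this class by itself 383 steps are counted: a median correction of +18.2 kcal/mol, with four in five from +17.1 kcal/mol to +19.0 kcal/mol; this step's own correction lies inside that range.

The class's rule gives a further step's reaction energy in free energy as its electronic reaction energy plus 18.2 kcal/mol, give or take 1.1 kcal/mol, as far as that range reaches from the median; such a margin covers the correction alone and says nothing of how accurate either reaction energy is.

On this step the rule by the count of molecules gives -17.4 kcal/mol, which is the computed value to the tenth.

With the class known, -35.5 kcal/mol plus 18.2 kcal/mol comes to -17.3 kcal/mol, which leaves 0.1 kcal/mol to the computed -17.4 kcal/mol, inside the class's margin of 1.1 kcal/mol; here the coarser rule comes nearer.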